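`CC(C)/[CH:7]=[S+:9]/[O-:6].COC(=O)CC[C:1]#[CH:3]>>COC(=O)CC[C:1]1=[CH:3][O:6][S:9][C@@H:7]1C(C)C`

`CC(C)/[CH:7]=[S+:9]/[O-:6].c1ccc(C[C:1]#[CH:3])nc1>>CC(C)[C@H:7]1[S:9][O:6][CH:3]=[C:1]1Cc1ccccn1`

One class holds both reactions shown: taken from left to right as drawn, either one is a 1,3-dipolar cycloaddition of a sulfine (a thiocarbonyl oxide) to an alkyne.

A single group separates the two reactions: the (methoxycarbonyl)methyl member carries a (methoxycarbonyl)methyl group at the position where the 2-pyridyl member carries a 2-pyridyl group. On the left-hand side of each reaction stand two molecules. One is the same sulfine in both members, with C7 doubly bonded to S9, S9 bonded to O6, and an isopropyl group and a hydrogen on C7; S9 bears the positive formal charge and O6 the negative one. The other is a terminal alkyne, with the triple bond C1-C3, a hydrogen on C3 and a methylene carbon on C1. On the right-hand side of each reaction stands one molecule, a five-membered ring of C1, C3, O6, S9 and C7, with no formal charges. It has two bonds that the left-hand side lacks: C7-C1 and O6-C3. C7-S9, double on the left, is single on the right, and C1-C3, triple on the left, is double on the right. The changed group is attached to the methylene carbon on C1, on both sides of both reactions. That methylene carbon lies between the group and C1, which places the group further off than the neighbours of the atoms whose bonds change. In the (methoxycarbonyl)methyl member the group is bonded to it through the group's own methylene carbon, which bears the methyl ester; in the 2-pyridyl member the bond is through the ring carbon beside the ring nitrogen.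

Lower means more negative or less positive, and a lower member is named only where the two differ by more than 1.0 kcal/mol; for both members the reaction energy is taken between the separate, relaxed molecules of the two sides, right-hand side less left-hand side; only the level changes; the reaction energies stay electronic and in the gas phase; the four numbers rest on the structures optimised at B3LYP-D3(BJ)/def2-SVP. Taken at B3LYP/def2-SVP, the reaction energy is -55.9 kcal/mol in the (methoxycarbonyl)methyl member's case and -57.0 kcal/mol in the 2-pyridyl member's: a difference of 1.1 kcal/mol, and the 2-pyridyl member lies lower. For the reaction energy at B3LYP-D3(BJ)/def2-SVP the calculation returns -66.8 kcal/mol for the (methoxycarbonyl)methyl member and -67.2 kcal/mol for the 2-pyridyl member; the two differ by 0.4 kcal/mol: too close to call. Run the 2-pyridyl member's reaction forwards and the (methoxycarbonyl)methyl member's backwards, on paper: the energy of that exchange is the 2-pyridyl member's reaction energy less the (methoxycarbonyl)methyl member's. Between B3LYP/def2-SVP and B3LYP-D3(BJ)/def2-SVP the shifts in reaction energy are -10.9 kcal/mol for the (methoxycarbonyl)methyl member, -10.2 kcal/mol for the 2-pyridyl member; that takes the difference from -1.1 kcal/mol to -0.4 kcal/mol: a change of 0.7 kcal/mol. In this class, where 566 pairs of 461 reactions are counted, one reaction energy shifts by 8.4 kcal/mol and a pair's difference by 0.7 kcal/mol (median sizes); in eight pairs out of ten the difference changes by 1.3 kcal/mol at most; a lower member is named at B3LYP/def2-SVP in 429 pairs; at B3LYP-D3(BJ)/def2-SVP that member stays lower in 390, gives way in 1, and the call is too close in 38; this pair is part of that count. For a pair of the class that was not counted, estimate the difference at B3LYP-D3(BJ)/def2-SVP by the one at B3LYP/def2-SVP; eight times out of ten the two lie within 1.3 kcal/mol; of the 429 ranked pairs the ranking survives in 390; the 0.7 kcal/mol of a difference compares with 8.4 kcal/mol for a reaction energy on its own: at least double; the counts compare one setting with the other and give no verdict on either level. Carried over unchanged, this pair's difference would be off by 0.7 kcal/mol, within the 1.3 kcal/mol allowed; the 2-pyridyl member lies lower at B3LYP/def2-SVP, while at B3LYP-D3(BJ)/def2-SVP no lower member can be named.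

How often such an estimate holds was counted on some computed cases of the class; for further cases it may hold less often.

Oxidised sulfur needs a larger basis than def2-SVP. On the same geometries the more reliable ωB97M-V/def2-TZVP gives reaction energies of -52.6 kcal/mol for the (methoxycarbonyl)methyl member and -53.2 kcal/mol for the 2-pyridyl member.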